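Let's read the structures before anything else: `C/[N+:7]([O-:2])=[CH:8]/C1CC1.C/[CH:5]=[CH:9]/C=O>>C[N:7]1[O:2][C@H:9](C=O)[C@@H:5](C)[C@@H:8]1C1CC1`. What sits next to the atoms that react? On the left-hand molecule, N7 carries a methyl group as well as O2, and C8 carries a cyclopropyl group. On the alkene, C5 carries a methyl group and C9 carries the formyl group.

As drawn, from left to right, this step is a 1,3-dipolar cycloaddition of a nitrone to an alkene.

Which bonds change? C8-C5 forms and O2-C9 forms, and a five-membered ring closes. C8-N7 drops to a single bond, and C5-C9 drops to a single bond. The transition state here is the exo one, with the formyl group as the reference group on the alkene.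

Now two questions for you. How high is the barrier of this step? And does it stay one number when you change the starting point of the count, or the level?

We need a convention to begin with: energies are given in electronic energy at ωB97M-V/def2-TZVP//B3LYP-D3(BJ)/def2-SVP in the gas phase and a barrier is counted from the separated molecules, unless something else is named. For this saddle point, the calculation gives a barrier that comes to 13.5 kcal/mol in electronic energy above the separated molecules at ωB97M-V/def2-TZVP//B3LYP-D3(BJ)/def2-SVP in the gas phase.

From where else can you count? Take the other starting point, and you have a barrier that comes to 19.4 kcal/mol in electronic energy above the complex of the two partners at ωB97M-V/def2-TZVP//B3LYP-D3(BJ)/def2-SVP in the gas phase.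

How far apart do the two zeros lie at the level used for the geometries? Let's go to that level now. Counted from the complex of the two partners the barrier in electronic energy at B3LYP-D3(BJ)/def2-SVP in the gas phase is 8.8 kcal/mol higher than counted from the separated molecules. Keep basis-set superposition in mind: with a double-zeta basis, partners that sit close use each other's basis functions, so the complex and the saddle point both come out a few kcal/mol too low relative to the separated molecules.

Next, keep the structures and change the level. You can see all of them side by side: one set of structures, the saddle point and the minima on both sides as optimised at B3LYP-D3(BJ)/def2-SVP, gives a barrier in electronic energy above the separated molecules in the gas phase of 6.8 kcal/mol at B3LYP-D3(BJ)/def2-SVP, 12.5 kcal/mol at M06-2X/6-311+G(d,p), 5.2 kcal/mol at PBE0-D3(BJ)/def2-SVP, 11.4 kcal/mol at PBE0-D3(BJ)/def2-TZVP and 13.5 kcal/mol at ωB97M-V/def2-TZVP.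

Now set them against the geometry's own level, one at a time. Begin with the hybrid functional that stands apart from the others: in electronic energy in the gas phase, the change from B3LYP-D3(BJ)/def2-SVP to M06-2X/6-311+G(d,p)//B3LYP-D3(BJ)/def2-SVP raises the barrier, counted from the separated molecules, by 5.7 kcal/mol. One functional appears with two basis sets. With the first of them, in electronic energy in the gas phase, the change from B3LYP-D3(BJ)/def2-SVP to PBE0-D3(BJ)/def2-SVP//B3LYP-D3(BJ)/def2-SVP lowers the barrier, counted from the separated molecules, by 1.6 kcal/mol. With the second, in electronic energy in the gas phase, the change from B3LYP-D3(BJ)/def2-SVP to PBE0-D3(BJ)/def2-TZVP//B3LYP-D3(BJ)/def2-SVP raises the barrier, counted from the separated molecules, by 4.6 kcal/mol.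

What happens when you replace the gas phase by a continuum? Take the first solvent. At B3LYP-D3(BJ)/def2-SVP, in electronic energy, a conductor-like polarizable continuum model of acetonitrile in place of the gas phase raises the barrier, counted from the separated molecules, by 3.5 kcal/mol. With the second model, at B3LYP-D3(BJ)/def2-SVP, in electronic energy, the SMD (solvation model based on density) continuum model of acetonitrile in place of the gas phase raises the barrier, counted from the separated molecules, by 3.4 kcal/mol. Then take the other solvent. At B3LYP-D3(BJ)/def2-SVP, in electronic energy, a conductor-like polarizable continuum model of toluene in place of the gas phase raises the barrier, counted from the separated molecules, by 1.9 kcal/mol. With its second model, at B3LYP-D3(BJ)/def2-SVP, in electronic energy, the SMD (solvation model based on density) continuum model of toluene in place of the gas phase raises the barrier, counted from the separated molecules, by 2.8 kcal/mol.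

Where does the step lead? It ends at the ring `C[C@@H]1[C@@H](C=O)ON(C)[C@H]1C1CC1`. The path has a reaction energy of -20.1 kcal/mol in electronic energy between the minima at the two ends of the path at ωB97M-V/def2-TZVP//B3LYP-D3(BJ)/def2-SVP in the gas phase. It also has a reaction energy of -11.8 kcal/mol in electronic energy between the minima at the two ends of the path at B3LYP-D3(BJ)/def2-SVP in the gas phase.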